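Bonds first: in `C/[C:5](=[N:9]\c1ccccc1F)[O:3][c:6]1ccccc1>>C[C:5]([N:9](c1ccccc1F)[c:6]1ccccc1)=[O:3]`, C6-N9 forms and C6-O3 breaks, and the phenyl ring that holds C6 passes from oxygen O3 to nitrogen N9. The starting molecule is an imidate built around the carbon C5. C5 carries a methyl group, a single bond to O3 and a double bond to N9. O3 links C5 to the phenyl ring at C6, and that ring bears no other group. C6 is an aromatic ring carbon, with a ring carbon bearing hydrogen on each side of it. N9 carries a second aromatic ring, a fluorophenyl group, with the fluorine on the ring carbon right next to the one bonded to N9. As drawn, O3 and N9 are both bonded to C5, and C6 sits one bond beyond O3. The product is an amide, an acetamide with two aromatic rings on its nitrogen. In it, O3-C5 rises to a double bond and C5-N9 drops to a single bond. N9 now bears three carbons, and O3 is bonded to C5 alone.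

The numbers of 36 reactions of our own computing, each, as drawn, a Chapman rearrangement, stand together on a card (a summary in numbers, counted over reactions of one class) of this reaction's class; all of them start from an aryl or pyridin-2-yl N-methylimidate, a phenyl acetimidate with an aryl or furyl group on nitrogen, or phenyl N-(3-methoxyphenyl)formimidate, with a second aromatic ring on the imidoyl carbon, on the ring that shifts or on nitrogen. Electronic energies throughout, at ωB97M-V/def2-TZVP//B3LYP-D3(BJ)/def2-SVP in the gas phase; barriers are measured from the minimum at the reactant end of the path. The card's barriers have a median of 41.0 kcal/mol; eight of ten lie between 39.4 kcal/mol and 44.5 kcal/mol. The card's test on itself: each member is left out in turn and given the median of the others; the mean absolute error is 1.8 kcal/mol, and 53% of the estimates lie within two kcal/mol. The card's estimate for this reaction, made without it, comes to 40.8 kcal/mol. This reaction's own calculation finds a barrier of 43.5 kcal/mol. The range of eight in ten of the card's barriers has this one inside it. At 2.7 kcal/mol too low, the estimate's miss is larger than the card's mean error of 1.8 kcal/mol. At the saddle point, in eight of ten of the card's reactions C6-N9 measures between 1.81 Å and 1.89 Å; the card's estimate is 1.83 Å, the calculated length 1.86 Å; in eight of ten of the card's reactions C6-O3 measures between 1.69 Å and 1.79 Å; the card's estimate is 1.70 Å, the calculated length 1.77 Å.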